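The nitrone `C=C/[CH:7]=[N+:1](/C)[O-:3]` has C7 and O3 as its two ends, with a vinyl group on C7 and a methyl group on N1 between them. The alkyne `CC[C:9]#[CH:5]` has an ethyl group on C9 and a hydrogen on C5. In the second member the nitrone is `CC(=O)/[CH:7]=[N+:1](/C)[O-:3]`: an acetyl group stands on C7 in place of the vinyl group, and the alkyne is unchanged.

What happens to these molecules? The vinyl member runs as `C=C/[CH:7]=[N+:1](/C)[O-:3].CC[C:9]#[CH:5]>>C=C[C@@H:7]1[N:1](C)[O:3][CH:5]=[C:9]1CC`. C7-C9 forms and O3-C5 forms, so a ring of five atoms closes, and C7-N1 drops to a single bond while C5-C9 drops from a triple to a double bond. The changed group sits on an atom that gains a bond.

What should the swap do to the barrier? The forecaster reasoned that the carbonyl of the acetyl group would pull electron density out of the dipole and lower its empty orbital. It thought this would help with a partner expected to donate electrons. The vinyl group was expected to do little for that orbital and mainly to stabilise the reactant. That stabilisation would be partly given up as C7 turned tetrahedral. The forecaster concluded that the acetyl member would have the lower barrier, and it also guessed the size of the gap between them.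

Energies are given in electronic energy at ωB97M-V/def2-TZVP//B3LYP-D3(BJ)/def2-SVP in the gas phase and a barrier is counted from the separated molecules, unless something else is named. The blind forecast that the acetyl member would have the lower barrier holds: the barrier in electronic energy above the separated molecules at ωB97M-V/def2-TZVP//B3LYP-D3(BJ)/def2-SVP in the gas phase for the vinyl member, 16.0 kcal/mol, is higher than that for the acetyl member, 12.9 kcal/mol. As for the size of the gap, the blind forecast of 2.0 kcal/mol for the gap by which the acetyl member would lie below the other, both barriers taken in electronic energy above the separated molecules at ωB97M-V/def2-TZVP//B3LYP-D3(BJ)/def2-SVP in the gas phase, came out 1.1 kcal/mol too small, which counts as a hit. Read from the vinyl member, the barrier in electronic energy above the separated molecules at ωB97M-V/def2-TZVP//B3LYP-D3(BJ)/def2-SVP in the gas phase of the vinyl member lies 3.1 kcal/mol above that of the acetyl member.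

What do the two transition states look like? The bond orders are of Wiberg's kind, in the IAO basis and the charges are IAO charges, at B3LYP-D3(BJ)/def2-SVP. C7-C9 has the changed group on one of its ends, and O3-C5 has it on neither. How far has each bond come? O3-C5 and C7-C9 are about equally far along at the transition state of the vinyl member, and O3-C5 and C7-C9 are about equally far along at the transition state of the acetyl member. On the position along the path, the transition state is early in both members.

What sits on the two ends of C7-C9? At the atom that holds the changed group, the charge on C7 at the transition state of the vinyl member, -0.04 e, is more positive than that at the transition state of the acetyl member, -0.09 e. At the alkyne end of that bond, the charge on C9 at the transition state of the vinyl member, -0.09 e, is more negative than that at the transition state of the acetyl member, -0.06 e. For the remaining measures, the two members are about the same in the mean share of their change in bond order that the two forming bonds have made, the charge on O3, the charge on C5 and the synchronicity, all at the transition state.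

Where does each path end? The acetyl member closes to `CCC1=CON(C)[C@@H]1C(C)=O` and the vinyl member to `C=C[C@H]1C(CC)=CON1C`. Between these products and their starting molecules, the reaction energy in electronic energy between the separate, relaxed molecules of the two sides at ωB97M-V/def2-TZVP//B3LYP-D3(BJ)/def2-SVP in the gas phase for the vinyl member, -43.8 kcal/mol, is higher than that for the acetyl member, -48.7 kcal/mol.

A last question concerns the method behind the geometries. The barrier in electronic energy above the separated molecules at B3LYP-D3(BJ)/def2-SVP in the gas phase for the acetyl member, 8.6 kcal/mol, is lower than that for the vinyl member, 12.0 kcal/mol.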